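Which bonds have to be made and broken to turn the two molecules of `O=[C:4]=[CH2:9].BrC=[C:7]=[O:8]>>O=[C:4]1[CH2:9]/[C:7](=C/Br)[O:8]1` into the product, and what stands at each reacting atom?

As drawn, from left to right, this step is a [2+2] cycloaddition of two ketenes to a 4-alkylidene beta-lactone (the diketene type).

C9-C7 and C4-O8 are the two new bonds. No bond is broken outright: C9-C4 drops to a single bond, and C7-O8 drops to a single bond. On the left, `[CH2:9]=[C:4]=O` is the parent ketene: C4 is its central carbon, doubly bound to an oxygen, and C9 is its methylene end, with two hydrogens. Its partner `[O:8]=[C:7]=CBr` is bromoketene: C7 is its central carbon, O8 is its oxygen, and the carbon doubly bound to C7 bears the bromine and one hydrogen. On the right stands one molecule, `O=[C:4]1[CH2:9]/[C:7](=C/Br)[O:8]1`, with a four-membered ring of three carbons and one oxygen. C4 is the ring's carbonyl carbon and C9 its methylene group. C7 carries the bromine-bearing carbon outside the ring by a double bond, and O8 is the ring oxygen between C7 and C4.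

Both levels are run on one set of geometries, from B3LYP-D3(BJ)/def2-SVP; reaction energies are differences between the separate, relaxed molecules of the two sides; the energies are electronic, in the gas phase. From B3LYP-D3(BJ)/def2-SVP to B3LYP-D3(BJ)/def2-TZVP this step's reaction energy goes from -31.0 kcal/mol to -25.2 kcal/mol: the reaction energy shifts by +5.8 kcal/mol. In this class, with 134 steps counted, the median shift is +6.4 kcal/mol, with eight of ten between +5.9 kcal/mol and +7.2 kcal/mol; not among those counted, this step lies under that span. For a further step of this class, the estimate of the reaction energy at B3LYP-D3(BJ)/def2-TZVP is the value at B3LYP-D3(BJ)/def2-SVP plus 6.4 kcal/mol, give or take 0.8 kcal/mol, as far as that span reaches from the median; it is the shift's spread that the margin measures: how near either level comes to the true value is another matter. For this step the rule yields -31.0 kcal/mol plus 6.4 kcal/mol, that is -24.6 kcal/mol, against -25.2 kcal/mol at B3LYP-D3(BJ)/def2-TZVP, a gap of 0.6 kcal/mol, inside the margin; a step beyond the span's end nearer the median can still lie inside the margin, which is the span's longer side. On the same geometries the more reliable ωB97M-V/def2-TZVP gives this step a reaction energy of -31.1 kcal/mol.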